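The 2-chlorophenyl member: `O=[C:3]1[CH2:5][C@:8](c2ccccc2)(c2ccccc2Cl)[O:1]1>>O=[C:3]=[O:1].Clc1ccccc1[C:8](c1ccccc1)=[CH2:5]`. The 4-bromophenyl member: `O=[C:3]1[CH2:5][C@@:8](c2ccccc2)(c2ccc(Br)cc2)[O:1]1>>O=[C:3]=[O:1].Brc1ccc([C:8](c2ccccc2)=[CH2:5])cc1`.

The pair shown is made of two reactions of a single class: each time, from left to right as drawn, a loss of carbon dioxide from a beta-lactone ([2+2] cycloreversion to an alkene).

Same in both: the left-hand side is a single molecule, a four-membered ring of O1, C3, C5 and C8. C3 is the carbonyl carbon of the ring, C5 is a methylene carbon, and C8 carries two aryl rings, one of them a plain phenyl. The right-hand side is two molecules each time: carbon dioxide, which holds C3 and O1, and an alkene, which holds C5 and C8. Two bonds break, C5-C3 and C8-O1, and the four-membered ring is gone. C5-C8 rises to a double bond, and C5 is now the methylene end of the alkene. O1-C3 rises to a double bond as well, the second carbon-oxygen double bond of carbon dioxide.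

The changed group is the second aryl ring on C8. In the 2-chlorophenyl member, chlorine stands on the ring carbon next to the one bonded to C8. In the 4-bromophenyl member, bromine stands on the ring carbon opposite the one bonded to C8. On both sides of each reaction this aryl ring is bonded to C8, an atom whose bonds change. The halogen is further off, out on that ring.

The structures of reactants and products were optimised once, in the gas phase, and both media use them; both reaction energies are defined alike: the difference between the separate, relaxed molecules of the two sides, with the left-hand side subtracted; only the medium changes; the reaction energies stay electronic and at B3LYP-D3(BJ)/def2-SVP; two reaction energies within 1.0 kcal/mol of each other are too close to call; otherwise the more negative one is named as the lower.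

Taken in the gas phase, the reaction energy is -10.7 kcal/mol in the 2-chlorophenyl member's case and -12.1 kcal/mol in the 4-bromophenyl member's: a difference of 1.4 kcal/mol, and the 4-bromophenyl member lies lower.

In a conductor-like polarizable continuum model of acetonitrile the reaction energy of the 2-chlorophenyl member is -9.0 kcal/mol and that of the 4-bromophenyl member -9.6 kcal/mol: too close to call, the difference being 0.6 kcal/mol.

On paper, the 4-bromophenyl member's reaction forwards and the 2-chlorophenyl member's backwards add up to an exchange, whose energy is the 4-bromophenyl member's reaction energy less the 2-chlorophenyl member's.

From the gas phase to the conductor-like model of acetonitrile, +1.7 kcal/mol is the shift of the 2-chlorophenyl member's reaction energy and +2.5 kcal/mol that of the 4-bromophenyl member's; the difference between the two changes by 0.8 kcal/mol, from -1.4 kcal/mol to -0.6 kcal/mol.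

In this class, where 196 pairs of 106 reactions are counted, the median sizes are 2.7 kcal/mol for the shift of a reaction energy and 0.6 kcal/mol for the change of a difference; in eight pairs out of ten the change stays at 1.0 kcal/mol or less; ranking is possible in the gas phase for 140 pairs: in the conductor-like model of acetonitrile the ranking comes out the same in 120, opposite in none, too close to call in 20; this pair was itself counted for the class.

In the case of one more pair from this class, estimate the difference in the conductor-like model of acetonitrile by the one in the gas phase; eight times out of ten the two lie within 1.0 kcal/mol; of the 140 ranked pairs the ranking survives in 120; for a single reaction energy the median shift is 2.7 kcal/mol: at least twice a difference's 0.6 kcal/mol; what is measured is the change of medium, not the error of the continuum model.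

The rule, applied to this pair, misses by 0.8 kcal/mol, within the 1.0 kcal/mol allowed; and a ranking is possible in the gas phase (the 4-bromophenyl member lower) but not in the conductor-like model of acetonitrile.

How often such an estimate holds was counted on some computed cases of the class; for further cases it may hold less often.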